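A: In `CCC[C:1]1=[C:8](Cl)[CH2:7][C:6](=[O:9])[CH2:5]1` the propyl group sits on C1 and the chlorine on C8, the two carbons of the ring double bond, and the ketone carbon C6 lies between the methylene groups C5 and C7.

B: What does the step make of that?

A: The reaction as drawn is `CCC[C:1]1=[C:8](Cl)[CH2:7][C:6](=[O:9])[CH2:5]1>>CCC[C:1]([C:8](Cl)=[CH2:7])=[CH2:5].[C-:6]#[O+:9]`. As drawn, from left to right, this step is a cheletropic loss of carbon monoxide from a cyclic ketone to a diene.

B: Which bonds change?

A: C5-C6 and C7-C6 break, C1-C5 and C7-C8 rise to double bonds, and C8-C1 drops to a single bond. C6 and O9 leave as carbon monoxide.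

B: What would one expect from the structures alone?

A: The forecaster reasoned that the two ring bonds lost, set against the new pi bonding and the strong carbon-oxygen triple bond, would decide the height of the barrier. The forecaster thought the propyl group and the chlorine would shift it only slightly.

B: And the products?

A: The forecaster argued that the two lost ring bonds would outweigh the conjugation of the diene and the stronger carbon-oxygen bond. It expected the electronic energy to end uphill.

B: Then let us have energies.

A: Unless something else is named, an energy here is an electronic energy at ωB97M-V/def2-TZVP on geometries from B3LYP-D3(BJ)/def2-SVP in the gas phase, and a barrier is counted from the reactant at its lowest located minimum.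

B: How high is the saddle point in bare electronic energy?

A: The calculation arrives at a barrier in electronic energy above the reactant at its lowest located minimum at ωB97M-V/def2-TZVP//B3LYP-D3(BJ)/def2-SVP in the gas phase that comes to 58.1 kcal/mol. The blind forecast of 51.0 kcal/mol for the barrier in electronic energy above the reactant at its lowest located minimum at ωB97M-V/def2-TZVP//B3LYP-D3(BJ)/def2-SVP in the gas phase was 7.1 kcal/mol too low.

B: And the next kind of energy?

A: That brings a barrier in electronic energy with zero-point energy above the reactant at its lowest located minimum at ωB97M-V/def2-TZVP//B3LYP-D3(BJ)/def2-SVP in the gas phase that comes to 55.7 kcal/mol.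

B: Enthalpy?

A: Here we have a barrier in enthalpy above the reactant at its lowest located minimum at ωB97M-V/def2-TZVP//B3LYP-D3(BJ)/def2-SVP in the gas phase that comes to 56.0 kcal/mol.

B: Free energy?

A: The calculation lands on a barrier in free energy (harmonic, 1 atm) above the reactant at its lowest located minimum at ωB97M-V/def2-TZVP//B3LYP-D3(BJ)/def2-SVP in the gas phase that comes to 55.6 kcal/mol.

B: What does the treatment of low modes after Grimme do?

A: It places each vibration's entropy between that of a harmonic oscillator and that of a free rotor, the softer the vibration the closer to the rotor, while zero-point energy and enthalpy stay harmonic. With that treatment we reach a barrier in free energy (low modes after Grimme, 1 atm) above the reactant at its lowest located minimum at ωB97M-V/def2-TZVP//B3LYP-D3(BJ)/def2-SVP in the gas phase that comes to 55.4 kcal/mol.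

B: And the standard state?

A: Changing it leaves us with a barrier in free energy (harmonic, 1 M) above the reactant at its lowest located minimum at ωB97M-V/def2-TZVP//B3LYP-D3(BJ)/def2-SVP in the gas phase that comes to 55.6 kcal/mol, and with a barrier in free energy (low modes after Grimme, 1 M) above the reactant at its lowest located minimum at ωB97M-V/def2-TZVP//B3LYP-D3(BJ)/def2-SVP in the gas phase that comes to 55.4 kcal/mol.

B: Same geometries, other levels?

A: With the saddle point and the minima on both sides kept as optimised at B3LYP-D3(BJ)/def2-SVP, the barrier in electronic energy above the reactant at its lowest located minimum in the gas phase comes to 55.8 kcal/mol at B3LYP-D3(BJ)/def2-SVP, 54.3 kcal/mol at B3LYP-D3(BJ)/6-31G(d), 63.2 kcal/mol at PBE0-D3(BJ)/def2-SVP, 64.7 kcal/mol at ωB97X-D/def2-SVP and 58.1 kcal/mol at ωB97M-V/def2-TZVP.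

B: Take them one at a time against the level of the geometries.

A: Set against B3LYP-D3(BJ)/def2-SVP, B3LYP-D3(BJ)/6-31G(d)//B3LYP-D3(BJ)/def2-SVP lowers the barrier, counted from the reactant at its lowest located minimum, by 1.5 kcal/mol, both in electronic energy in the gas phase.

B: The next one?

A: Set against B3LYP-D3(BJ)/def2-SVP, PBE0-D3(BJ)/def2-SVP//B3LYP-D3(BJ)/def2-SVP raises the barrier, counted from the reactant at its lowest located minimum, by 7.4 kcal/mol, both in electronic energy in the gas phase.

B: And the last?

A: Set against B3LYP-D3(BJ)/def2-SVP, ωB97X-D/def2-SVP//B3LYP-D3(BJ)/def2-SVP raises the barrier, counted from the reactant at its lowest located minimum, by 8.8 kcal/mol, both in electronic energy in the gas phase.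

B: Where does the step end?

A: It closes on a 25.6 kcal/mol reaction energy in electronic energy between the minima at the two ends of the path at ωB97M-V/def2-TZVP//B3LYP-D3(BJ)/def2-SVP in the gas phase.

B: And at the level of the geometries?

A: There the calculation has a 30.1 kcal/mol reaction energy in electronic energy between the minima at the two ends of the path at B3LYP-D3(BJ)/def2-SVP in the gas phase.

B: And once the diene and carbon monoxide have parted?

A: That case carries a 27.5 kcal/mol reaction energy in electronic energy between the separate, relaxed molecules of the two sides at ωB97M-V/def2-TZVP//B3LYP-D3(BJ)/def2-SVP in the gas phase. The blind forecast of 19.0 kcal/mol for the reaction energy in electronic energy between the separate, relaxed molecules of the two sides at ωB97M-V/def2-TZVP//B3LYP-D3(BJ)/def2-SVP in the gas phase was 8.5 kcal/mol too low.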